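I start with what the forecaster could see. It had the two drawn molecules, the product, the list of bonds that change, the level and the medium. It had no number from any calculation.

So I look at the same drawings. The whole step is `N#CC[N:1]=[N+:4]=[N-:9].CC(=O)[C:2](C)=[CH2:6]>>CC(=O)[C@:2]1(C)[N:1](CC#N)[N:4]=[N:9][CH2:6]1`. To fix the names: partner A is `N#CC[N:1]=[N+:4]=[N-:9]`, which bears N1, N4 and N9, and partner B is `[CH2:6]=[C:2](C)C(C)=O`, which bears C2 and C6. N1 carries the methylene group with the cyano group. N9 is the free end of the three-nitrogen chain. C6 is an unsubstituted methylene end. C2 carries a methyl group and an acetyl group. N1-C2 forms and N9-C6 forms. That closes a ring of five atoms in the product `CC(=O)[C@@]1(C)CN=NN1CC#N`.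

Now the forecaster's line of thought. The forecaster reasoned that N9 would attack C6, mistaking N9 for the nucleophilic end of the chain, which in an azide is the substituted nitrogen, N1. It reasoned that C6 should be electron-poor and the most open site. The forecaster thought that the two groups on C2 would delay the bond from N1. One would therefore expect N9-C6 to be the shorter contact at the saddle point. For the barrier, the forecaster reasoned that the acetyl group should help the alkene accept electrons. It thought that the cyano group and the methyl group on C2 would take some of that help back. The forecaster argued that bringing two molecules into one tight arrangement should cost entropy, and that this would push the free-energy barrier up. On the look of the saddle point, the forecaster judged that bond formation would be only partly advanced with the ring already organised. It concluded that the transition state should be central.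

Now I go through the calculation, item by item. On the course of the reaction, the path has a single stage. I take the geometry next, one contact at a time. The optimised saddle point has N1-C2 at 2.19 Å at the transition state. The forecast of 2.35 Å for N1-C2 was 0.16 Å too long. The other contact comes out as N9-C6 at 2.07 Å. For this distance, the forecast of 2.05 Å for N9-C6 was 0.02 Å too short, which counts as a hit.

Next question: how far have the bonds come? I need a convention for that: the charges are IAO charges and the bond orders are of Wiberg's kind, in the IAO basis, at B3LYP-D3(BJ)/def2-SVP. The computed values are a bond order of 0.27 for N1-C2 at the transition state and a bond order of 0.42 for N9-C6. In terms of progress, the two forming bonds have made 35% of their change in bond order on average. As to where the saddle point lies along the path, the blind forecast that the transition state would be central does not hold: this is an early transition state.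

Now the energies. The convention: barriers are counted from the separated molecules; unless something else is named they are given in free energy (harmonic, 1 atm), in the gas phase, at ωB97M-V/def2-TZVP//B3LYP-D3(BJ)/def2-SVP. I ask what the climb is made of. In the calculation, the 23.0 kcal/mol of electronic energy to distort partner A, the 7.1 kcal/mol of electronic energy to distort partner B and the electronic interaction energy of -21.1 kcal/mol between them add up to the barrier of 9.0 kcal/mol in electronic energy above the separated molecules at B3LYP-D3(BJ)/def2-SVP in the gas phase. I ask where the path ends. The product side shows a -13.3 kcal/mol reaction energy in free energy (harmonic, 1 atm) between the separate, relaxed molecules of the two sides at ωB97M-V/def2-TZVP//B3LYP-D3(BJ)/def2-SVP in the gas phase. I ask how the climb depends on the method. With the saddle point and the minima on both sides kept as optimised at B3LYP-D3(BJ)/def2-SVP, the barrier in free energy (harmonic, 1 atm) above the separated molecules in the gas phase comes to 23.5 kcal/mol at B3LYP-D3(BJ)/def2-SVP, 28.2 kcal/mol at B3LYP-D3(BJ)/def2-TZVP, 28.9 kcal/mol at M06-2X/6-311+G(d,p), 27.8 kcal/mol at ωB97X-D/def2-SVP and 30.4 kcal/mol at ωB97M-V/def2-TZVP. That leaves the height of the climb itself: the blind forecast of 30.0 kcal/mol for the barrier in free energy (harmonic, 1 atm) above the separated molecules at ωB97M-V/def2-TZVP//B3LYP-D3(BJ)/def2-SVP in the gas phase was 0.4 kcal/mol too low, which counts as a hit.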